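Notes to self on one fragmentation, `[H]/N=[CH:1]\[CH2:3][CH:8]([OH:9])[OH:6]>>[H]/[O+:9]=[C-:8]\[OH:6].N=[C:1]=[CH2:3].[H][H]`. Start with what sits where in `[H]/N=[CH:1]\[CH2:3][CH:8]([OH:9])[OH:6]`. C1 is the imine carbon: it carries the nitrogen double bond, the hydrogen H1 and the methylene carbon C3. C3 links C1 to C8. C8 bears the hydrogen H8 and two hydroxyl groups, through O9 and O6. The reacting atoms are thus a chain of three carbons with one hydrogen at each end.

The products are three pieces: `[H]/[O+:9]=[C-:8]\[OH:6]`, `[CH2:3]=[C:1]=N` and `[H][H]`. Reading the bonds off the drawings: C8-H8 breaks, C1-H1 breaks, and the two freed hydrogens join, which means H8-H1 forms. C8-C3 breaks as well, and that cut separates the carbon with the two oxygens from the rest. On the nitrogen-bearing fragment C3-C1 rises to a double bond, which leaves C1 doubly bonded on both sides. In the oxygen fragment C8-O9 rises to a double bond, C8 is drawn with a negative formal charge and O9 with a positive one, and C8 keeps only its two oxygen neighbours.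

At the saddle point the reacting atoms H1, C1, C3, C8 and H8 form a ring of five atoms. Three bonds are cut and one new bond is made in a single step, and one product is a carbon with only two neighbours. How high is the barrier for that, and how much energy separates the two ends of the path?

Convention for the energies before any of them: what follows is electronic energy at B3LYP-D3(BJ)/def2-SVP in the gas phase wherever nothing else is named, with each barrier counted from the minimum at the reactant end of the path.

For the geometry's own level the calculation gives a 114.6 kcal/mol barrier in electronic energy above the minimum at the reactant end of the path at B3LYP-D3(BJ)/def2-SVP in the gas phase. For the two ends it gives a reaction energy of 75.2 kcal/mol in electronic energy between the minima at the two ends of the path at B3LYP-D3(BJ)/def2-SVP in the gas phase.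

Now the real point of these notes: how far does the number move when the level changes? Take the same functional without its dispersion term as the opening case. There, going from B3LYP-D3(BJ)/def2-SVP to B3LYP/def2-SVP//B3LYP-D3(BJ)/def2-SVP, in electronic energy in the gas phase, moves the barrier, counted from the minimum at the reactant end of the path, by 0.4 kcal/mol, which counts as about the same. The calculation gives a reaction energy of 73.7 kcal/mol in electronic energy between the minima at the two ends of the path at B3LYP/def2-SVP//B3LYP-D3(BJ)/def2-SVP in the gas phase.

Next, another functional with another basis set. Here going from B3LYP-D3(BJ)/def2-SVP to M06-2X/def2-TZVP//B3LYP-D3(BJ)/def2-SVP, in electronic energy in the gas phase, raises the barrier, counted from the minimum at the reactant end of the path, by 8.2 kcal/mol. Alongside that stands a reaction energy of 76.7 kcal/mol in electronic energy between the minima at the two ends of the path at M06-2X/def2-TZVP//B3LYP-D3(BJ)/def2-SVP in the gas phase.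

Then the third functional, same basis set as the one just used. In this case going from B3LYP-D3(BJ)/def2-SVP to ωB97M-V/def2-TZVP//B3LYP-D3(BJ)/def2-SVP, in electronic energy in the gas phase, raises the barrier, counted from the minimum at the reactant end of the path, by 8.6 kcal/mol. The calculation gives a reaction energy of 76.1 kcal/mol in electronic energy between the minima at the two ends of the path at ωB97M-V/def2-TZVP//B3LYP-D3(BJ)/def2-SVP in the gas phase.

For quick look-up, all four barriers side by side: on the geometries optimised at B3LYP-D3(BJ)/def2-SVP, the saddle point's and those of the minima on both sides, the barrier in electronic energy above the minimum at the reactant end of the path in the gas phase comes to 115.0 kcal/mol at B3LYP/def2-SVP, 122.8 kcal/mol at M06-2X/def2-TZVP, 123.2 kcal/mol at ωB97M-V/def2-TZVP and 114.6 kcal/mol at B3LYP-D3(BJ)/def2-SVP.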